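A: On seeing `[c:6]1([cH:7][c:1]([O:10][C:11](C)([CH:9]=[CH2:8])C)c(c[c:5]1Cl)C1=NN[C@H](c2c(-c3c(nc(s3)C)C)nn(-c3ccc(F)cc3)c2)C1)C>>N1N[C@@H](CC=1C1[C:1](=[O:10])[C@@H:7]([C:6](=[C:5](C=1)Cl)C)[CH2:8][CH:9]=[C:11](C)C)c1c(-c2sc(C)nc2C)nn(c1)-c1ccc(F)cc1` the forecaster thought of the price paid by the ring.

B: What do the drawings themselves say?

A: In the reactant O10 joins C1 of a benzene ring to the tertiary carbon C11, which bears two methyl groups and the vinyl group of C9 and C8. C7 is the ring carbon between C1 and the methyl-bearing C6. In the product C11-O10 is gone and C8-C7 is a new bond. C1 carries O10 as a carbonyl oxygen, C7 bears hydrogen and C8, C8-C9 has dropped to a single bond, and C9-C11 is a double bond.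

B: And what is the step called?

A: The change drawn is a Claisen rearrangement of an allyl aryl ether.

B: Back to the price, then.

A: The forecaster reasoned that the main cost should come from the ring losing its aromatic character.

B: What pulls the other way?

A: It reasoned that the two methyl groups on C11 would stabilise a partial positive charge there and weaken the bond to oxygen. It expected the forming alkene to gain from its substitution. The forecaster concluded that these effects should bring the barrier down.

B: And the transition state?

A: The forecaster pictured both partial bonds as long. It expected the tertiary centre to favour extensive cleavage of C11-O10. It thought that C8-C7 would stay weakly developed because the attacking ring carbon would have to give up aromatic character next to a methyl-bearing carbon.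

B: In what frame do the numbers come?

A: The measure is gas-phase electronic energy, from the starting minimum, unless said otherwise. The source of geometries and energies is a neural network potential, OrbMol v2.

B: How high does the barrier lie?

A: In the calculation this step has a 33.5 kcal/mol barrier. The blind guess of 31.0 kcal/mol for the barrier came out 2.5 kcal/mol too low. One starting conformer stands behind the barrier.

B: And the two sides compared?

A: The calculation puts the step at a 7.7 kcal/mol reaction energy between the path's two minima.

B: Now the bonds at the transition state.

A: The Wiberg bond orders were computed with GFN2-xTB. The saddle point has a C8-C7 bond order of 0.31 in the transition structure and a C11-O10 bond order of 0.24.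

B: What about the ring?

A: Around the ring the same structure has a C1-C7 bond order of 1.19, a C7-C6 bond order of 1.27 and a C6-C5 bond order of 1.47. At the oxygen it has an O10-C1 bond order of 1.47.

B: And the chain of C8, C9 and C11?

A: There the saddle point has a C9-C11 bond order of 1.41 and a C8-C9 bond order of 1.49.

B: Which lengths go with the carbon-oxygen bond?

A: The optimised reactant has C11-O10 measuring 1.46 Å at the path's reactant end. The calculated saddle point has C11-O10 measuring 2.18 Å at the saddle point. The guess of 2.35 Å for C11-O10 came out 0.17 Å too long.

B: And the new carbon-carbon bond?

A: The optimised product has C8-C7 measuring 1.56 Å at the path's end. The saddle point shows C8-C7 at 2.21 Å in the transition state. The forecast of 2.45 Å for C8-C7 ended up 0.24 Å too long. The potential was fitted to ωB97M-V/def2-TZVPD. To agree with DFT on like steps, the energy of the saddle point was lowered by three tenths of a kcal/mol.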